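As drawn, the step `O[C@@H](CN[CH:9]=[O:1])[CH3:4]>>O[C@H]1CN[C@H:9]([OH:1])[CH2:4]1` has a formyl carbon, C9, at one reacting end and a methyl carbon, C4, at the other. Its class: steps of two public data sets, computed anew, in which bonds between the same elements form, break and change their order in the same pattern.

The reactant `[CH3:4][C@@H](O)CN[CH:9]=[O:1]` is an open chain: a secondary alcohol whose carbinol carbon bears a hydroxyl group, a hydrogen, the methyl group and a methylene group, and that methylene group is attached to the nitrogen of a formamide. C9 bears the carbonyl oxygen O1, one hydrogen and that nitrogen, which itself carries one hydrogen. C4 bears three hydrogens, one of them H4, and its single carbon neighbour is the carbinol carbon. O1 bears no hydrogen in the reactant. Three atoms of the chain stand between C4 and C9: the carbinol carbon, the methylene carbon and the nitrogen. Two bonds form and one breaks in this step: C4-C9 forms, O1-H4 forms and C4-H4 breaks, while C9-O1 drops to a single bond. H4 passes from C4 to O1, and the new carbon-carbon bond joins the two ends of the chain. At the saddle point, C4, H4, O1 and C9 form a ring of four atoms. The product `O[C@H]1CN[C@H:9]([OH:1])[CH2:4]1` holds a new five-membered ring made up of C4, C9, the nitrogen, the methylene carbon and the carbinol carbon; C9 now bears a hydroxyl group and is a new stereocentre, and C4 is a ring methylene group.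

Counted from the minimum at the reactant end of the path: electronic energies, gas phase, geometries from B3LYP-D3(BJ)/def2-SVP throughout. -0.7 kcal/mol: by so much this step's barrier moves from M06-2X/def2-TZVP, 86.1 kcal/mol, to ωB97M-V/def2-TZVP, 85.4 kcal/mol. Eight of ten of the 95 steps of its class computed alike show a move between -1.8 kcal/mol and +0.6 kcal/mol, with a median of -0.4 kcal/mol: this step lies inside that span. Between M06-2X/def2-TZVP and ωB97M-V/def2-TZVP the class's median move is small, -0.4 kcal/mol: on a next step of this class computed alike it is the allowance that counts: 1.4 kcal/mol around the barrier at M06-2X/def2-TZVP with the median added, as in eight of ten or more of these steps. This step's own sum, 85.7 kcal/mol, misses its barrier at ωB97M-V/def2-TZVP by 0.3 kcal/mol: within the allowance; with nothing added the two barriers lie 0.7 kcal/mol apart; this step is one of the 95 steps counted.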